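In `C(/C(C)=C(/[C:1]([O-:8])=O)F)=C\C=C\c1ccc2cccccc1-2.C[CH2:5][Br:7]>>F\C([C:1]([O:8][CH2:5]C)=O)=C(/C=C/C=C/c1ccc2-c1ccccc2)C.[Br-:7]`, the new bond O8-C5 forms and C5-Br7 breaks. O8 is an oxygen of the carboxylate on C1 and carries a formal negative charge, C5 is the methylene carbon of the bromoethane, and Br7 comes off as bromide. The product is an ethyl ester, with O8 between C1 and C5. The carbon bearing fluorine, the carbon chain and the fused ring system carry no drawn bond change. What happens here is a displacement of halide from an alkyl halide by a carboxylate.

What is the barrier of this step? One saddle point can be quoted as several numbers, all correct. Which kind of energy stands behind a given number, and from which zero is it counted?

For the numbers below, gas-phase electronic energy is meant, counted from the separate molecules, save where noted. The origin of coordinates and energies is a neural network potential, OrbMol v2. The saddle point of the step has a 2.4 kcal/mol barrier in electronic energy above the separate molecules. What becomes of this number with another kind of energy? The next kind here is free energy, with low modes treated after Grimme. In that treatment each vibration's entropy lies between that of a harmonic oscillator and that of a free rotor, the softer the vibration the closer to the rotor, while zero-point energy and enthalpy stay harmonic. For the saddle point the computation shows a 15.3 kcal/mol barrier in free energy (1 atm, 298 K, low modes after Grimme) above the isolated molecules. In free energy, the barrier counted from the separate molecules lies 12.9 kcal/mol higher than in electronic energy. One initial conformer underlies the barrier.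

The zero needs the same scrutiny. The substrate and the bromoethane offer two: the isolated molecules, and the pair that the two partners form at the reactant side. How high is the saddle point over that pair? The second zero brings a 15.2 kcal/mol barrier in electronic energy above the complex of the two partners. From the partners' complex the electronic barrier is 12.8 kcal/mol higher than from the separate molecules. Beside these stands a 16.0 kcal/mol barrier in free energy above the two partners' complex. The potential was built to copy ωB97M-V with def2-TZVPD.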